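You have a single molecule in front of you, and the place to start is what sits on and next to its reacting atoms: `[H]/N=[CH:1]/[C:5](=C)[C:8](C)=O>>C[CH:8]=O.C=[C:5]=[C:1]=N`. A class here gathers steps in which the same bonds change; in this step a carbon-hydrogen bond forms, a carbon-carbon bond breaks, a carbon-hydrogen bond breaks and a carbon-carbon single bond becomes a double bond; its fellow members are steps that start from one molecule, from two public data sets, recomputed here. In the steps of one class the same bonds change and the same ones share an atom; the members have at most 10 non-hydrogen atoms.

What do you see at C1? It is the carbon of an imine, joined by a double bond to a nitrogen that carries its own hydrogen, and it also bears H1. Its neighbour C5 carries a methylene group through a carbon-carbon double bond. And C8? That is a ketone carbon: it holds a methyl group and a doubly bonded oxygen, and a single bond ties it to C5.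

Which bonds change? C1-H1 breaks and C8-H1 forms, which hands H1 from C1 to C8. C8-C5 breaks as well, and C5-C1 rises to a double bond. At the saddle point C1, H1, C8 and C5 form a ring of four atoms.

What comes out? Two molecules: acetaldehyde, in which C8 bears the former H1 in place of C5, and a chain of four heavy atoms joined by three double bonds, with C5 and C1 as its two inner carbons.

Electronic energies in the gas phase, barriers from the minimum at the reactant end of the path; both levels on geometries from B3LYP-D3(BJ)/def2-SVP. At B3LYP-D3(BJ)/def2-SVP this step's barrier is 81.8 kcal/mol, at ωB97M-V/def2-TZVP 87.9 kcal/mol: a move by +6.1 kcal/mol. The class's own record, 309 steps computed alike: a median move of +2.7 kcal/mol, eight of ten from +0.1 kcal/mol to +5.4 kcal/mol: this step lies over the upper end of that span. For a next step of this class computed alike, add the class's median to its barrier at B3LYP-D3(BJ)/def2-SVP and allow 2.7 kcal/mol either way for the barrier at ωB97M-V/def2-TZVP: the sum lay that near in eight of ten or more of the steps counted. With nothing added this step's barriers at B3LYP-D3(BJ)/def2-SVP and at ωB97M-V/def2-TZVP lie 6.1 kcal/mol apart; once the median is added the distance is 3.4 kcal/mol (the sum: 84.5 kcal/mol): outside the allowance. This step belongs to the 309 steps counted.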